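`CC([C:1](C)=[O:10])[CH2:11]N>>CC1[C:1](C)([OH:10])[CH:11]1N` is the first reaction, and `N/[CH:12]=[C:9](\N)[C:5](=O)[CH2:2]O>>N[CH:12]1[C:5](=O)[C:9]1(N)[CH2:2]O` is the second reaction. Do the barrier of the amino ketone that closes to a cyclopropanol while a hydrogen passes from carbon to oxygen, and the barrier of the diamino enone that closes to a cyclopropanone while a hydroxymethyl group passes from carbon to carbon, lie near each other in electronic energy and in free energy alike?

Start with the first reaction, atom by atom. Its reactant `CC([C:1](C)=[O:10])[CH2:11]N` is an open chain of four carbons with a methyl branch. C1 is the carbonyl carbon; it carries a methyl group and the double bond to O10. Next to C1 stands an unlabelled carbon with a methyl group of its own, and beyond that carbon stands C11, a methylene carbon that bears the amino group. H11 is one of the two hydrogens on C11. Four changes can be read off. C11-C1 forms, and with the unlabelled carbon that joins the two a ring of three carbons closes. C11-H11 breaks. O10-H11 forms, which leaves a hydroxyl group on C1. C1-O10 drops to a single bond. The product `CC1[C:1](C)([OH:10])[CH:11]1N` is a cyclopropanol: C1 holds the hydroxyl group and a methyl group, C11 holds the amino group and one hydrogen, and the third ring carbon keeps its methyl group. The carbonyl group is gone; the ring and the hydroxyl group are new. At the saddle point the reacting atoms C1, O10, H11 and C11 form a ring of four atoms.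

Now the second reaction. Its reactant `N/[CH:12]=[C:9](\N)[C:5](=O)[CH2:2]O` is also an open chain of four carbons, this time unbranched. C12 is an alkene carbon with one hydrogen and an amino group. C9, the other alkene carbon, bears the other amino group and is joined to C5. C5 is the carbonyl carbon, and its other neighbour is C2, a methylene carbon with a hydroxyl group. C2-C5 breaks. C2-C9 forms, and the hydroxymethyl group now stands on C9. C5-C12 forms and closes a ring of three carbons, C12, C5 and C9. C9-C12 drops to a single bond. The product `N[CH:12]1[C:5](=O)[C:9]1(N)[CH2:2]O` is a cyclopropanone: the carbonyl group of C5 is still drawn, now with its carbon in the ring, C9 holds an amino group and the hydroxymethyl group, and C12 holds an amino group and its hydrogen. Every hydrogen is bonded to the same atom on both sides of the arrow. At the saddle point the reacting atoms C2, C9, C12 and C5 form a ring of four atoms.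

Read side by side, the drawings share several features. Each reactant is an open-chain ketone with nitrogen on the chain, each product holds a ring of three carbons, and in each reaction two bonds form, one breaks and one double bond becomes single. They part in several ways too. The first reaction uses up its carbonyl group and ends with a hydroxyl group that was absent at the start; the second reaction keeps its carbonyl group and its hydroxyl group and uses up its carbon-carbon double bond. The first reactant has one amino group, the second two. What moves is a hydrogen atom in the first reaction, a hydroxymethyl group in the second reaction. Of the features that I check for every pair, in the first reaction a hydrogen is among the atoms whose bonds form or break, in the second reaction none is; both start from one molecule and end as one.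

Each barrier is counted from the minimum at the reactant end of the path; all stand at ωB97M-V/def2-TZVP on geometries from B3LYP-D3(BJ)/def2-SVP in the gas phase. A frequency calculation at B3LYP-D3(BJ)/def2-SVP gives the zero-point and thermal terms; the temperature is 298.15 K. The barrier of the first reaction, kind by kind, in kcal/mol: 87.9 (electronic energy), 83.8 (with zero-point energy), 83.7 (enthalpy), 84.7 (free energy, harmonic, 1 atm), 84.2 (free energy, low modes after Grimme, 1 M). For the second reaction, in kcal/mol: 87.4 in electronic energy, 84.9 with zero-point energy, 84.7 as an enthalpy, 85.1 as a free energy (harmonic, 1 atm), 85.1 as a free energy (low modes after Grimme, 1 M). A move of the standard state from 1 atm to 1 M changes neither free-energy barrier: one species goes in and one saddle point comes out in each reaction. The low modes' treatment after Grimme moves the first reaction's barrier by -0.5 and the second's by 0.0 kcal/mol in the last step, apart from the standard state.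

For a hydrogen that leaves carbon for oxygen, a set of kindred cases is the yardstick: among the 345 reactions from one molecule, where a hydrogen goes from carbon to oxygen, the zero-point step has a median of -4.1 and its first and last tenth at -5.2 and -2.9 kcal/mol: the first reaction's, -4.1 kcal/mol, lies between these two tenths. Where a hydroxymethyl group moves and every hydrogen keeps its place, -2.5 kcal/mol is the second reaction's zero-point step; the 2,894 reactions from one molecule with no hydrogen among the atoms whose bonds form or break, whose changing bonds close a ring of four, have a median of -1.9, with the first tenth at -3.3 and the last at -0.8 kcal/mol: it lies between the two tenths. Setting the cyclopropanol closure beside the cyclopropanone closure, adding zero-point energy moves the first reaction's barrier by -4.1 and the second reaction's by -2.5 kcal/mol: the first reaction's step is the lower by 1.6 kcal/mol. Counted off the drawings, the amino ketone has two methyl groups, a methine, a methylene and an amino group, and the diamino enone has two amino groups, one alkene hydrogen, a methylene and a hydroxyl group; the first reaction has eleven modes above 2,500 cm-1 in the reactant and ten at the saddle point; the second has eight and eight; in both the first count equals the number of bonds to hydrogen atoms. With C11-H11 among the breaking bonds of the cyclopropanol closure, the modes above 2,500 cm-1 move the first reaction's barrier by -4.2 and the second's by -0.5 kcal/mol: the first reaction's part is the lower by 3.7 kcal/mol; all other modes together move the first's by +0.1 and the second's by -2.0 kcal/mol. Across pairs built like the present one, the zero-point step is the lower where a hydrogen is among the atoms whose bonds form or break, as in 79 of 100 pairs of this kind. The modes above 2,500 cm-1 are the stretches of the bonds to hydrogen; in the first reaction the one such bond that breaks has no stretch of that kind at the saddle point: it has become the motion over the barrier, which carries no zero-point energy: so the first reaction's barrier with zero-point energy falls. Back to the opening question on the cyclopropanol closure and the cyclopropanone closure: in electronic energy and in free energy (low modes after Grimme, 1 M) alike the two barriers lie within 1.0 kcal/mol of each other.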